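The groups on and next to the reacting atoms can be read off the drawing: `CCC(=O)c1cccc([C:6]#[N+:5][S-:1])c1.Cl[C:2]#[CH:4]>>CCC(=O)c1cccc(-[c:6]2[n:5][s:1][cH:4][c:2]2Cl)c1`. C6 carries a benzene ring, and that ring also bears a propanoyl group, with one ring carbon lying between the two points of attachment. The carbonyl carbon of this ketone is bonded directly to the ring. C6 is also joined by a triple bond to N5, which bears a formal positive charge and is bonded to S1, the end of the chain, with a formal negative charge. This reactant is an aryl ketone with a chain of carbon, nitrogen and sulfur on its ring. The other reactant is chloroethyne, a two-carbon alkyne in which C2 bears the chlorine and C4 bears the hydrogen. Two bonds form and none breaks: C6-C2 forms at the alkyne carbon that bears chlorine, and S1-C4 forms at the alkyne carbon that bears hydrogen. C6-N5 and C2-C4, each drawn triple in its reactant, become bonds of the new ring. The product contains one new five-membered ring, in which sulfur and nitrogen are bonded to each other. In that ring C6 bears the aryl group, C2 the chlorine and C4 the hydrogen.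

The numbers of 37 reactions of our own computing, each, as drawn, a 1,3-dipolar cycloaddition of a nitrile sulfide to an alkyne, stand together on a card (a summary in numbers, counted over reactions of one class) of this reaction's class; these reactions all pair a nitrile sulfide with a terminal alkyne; the card takes, of each reaction, the path that bonds the substituted carbon of the alkyne to the carbon end of the dipole. The setting: electronic energy, ωB97M-V/def2-TZVP//B3LYP-D3(BJ)/def2-SVP, the gas phase; a barrier is measured from the separated molecules. The card's barriers have a median of 11.8 kcal/mol; eight of ten lie between 10.7 kcal/mol and 12.5 kcal/mol. With each member left out in turn, the median of the others misses its barrier by 0.6 kcal/mol on the mean and comes within two kcal/mol for 100% of them. This reaction's own estimate, made without it, is 11.8 kcal/mol. Computed, this reaction's barrier comes to 11.8 kcal/mol. This barrier lies inside the span in which eight of ten of the card's barriers lie. The estimate meets the calculated barrier to the tenth; the card's mean error is 0.6 kcal/mol. At the saddle point, for C6-C2 eight of ten of the card's reactions have 2.38 Å to 2.40 Å, the card estimates 2.38 Å, and the calculation gives 2.39 Å; for S1-C4 eight of ten of the card's reactions have 2.66 Å to 2.68 Å, the card estimates 2.67 Å, and the calculation gives 2.67 Å.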